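Student: I have a barrier for the addition of `[N-:4]=[N+:8]=[CH:1]c1ccccc1` to `[CH2:2]=[CH:3]SC`, but how does that number differ from one level of theory to another?

Tutor: Start with the bonds. C1-C3 forms and N4-C2 forms. C1 is the carbon of `c1ccc([CH:1]=[N+:8]=[N-:4])cc1` that bears the phenyl ring, and N4 is the terminal nitrogen of the same molecule, with N8 standing between them. C3 is the carbon of `CS[CH:3]=[CH2:2]` that carries the methylthio group, and C2 is its methylene end. In the drawn structures C1-N8 drops to a single bond, and C3-C2 drops to a single bond as well. The product `CS[C@H:3]1[C@H:1](c2ccccc2)[N:8]=[N:4][CH2:2]1` holds a ring that you can trace by hand: C1, C3, C2, N4, N8 and back to C1. At the saddle point the reacting atoms form a ring of five atoms.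

Now the bookkeeping. The saddle point and the minima on both sides were optimised at B3LYP-D3(BJ)/def2-SVP, and every other level is a single point on those geometries. The convention for what comes next: barriers are counted from the separated molecules; unless something else is named they are given in electronic energy, in the gas phase, at B3LYP-D3(BJ)/def2-SVP.

What is open, then? Which way does each of the other levels shift the barrier, and by how much? What does the dispersion term do to it?

Take the dispersion term at the start: at B3LYP-D3(BJ)/def2-SVP, in electronic energy, the D3(BJ) dispersion term lowers the barrier, counted from the separated molecules, by 8.8 kcal/mol. Next, staying with the same basis set but turning to another functional, going from B3LYP-D3(BJ)/def2-SVP to ωB97X-D/def2-SVP//B3LYP-D3(BJ)/def2-SVP, in electronic energy in the gas phase, raises the barrier, counted from the separated molecules, by 3.5 kcal/mol. For that functional with the other basis set, going from B3LYP-D3(BJ)/def2-SVP to ωB97X-D/def2-TZVP//B3LYP-D3(BJ)/def2-SVP, in electronic energy in the gas phase, raises the barrier, counted from the separated molecules, by 6.4 kcal/mol. Two further levels remain. For one of them, going from B3LYP-D3(BJ)/def2-SVP to M06-2X/def2-TZVP//B3LYP-D3(BJ)/def2-SVP, in electronic energy in the gas phase, raises the barrier, counted from the separated molecules, by 6.2 kcal/mol. For the other, going from B3LYP-D3(BJ)/def2-SVP to PBE0-D3(BJ)/def2-TZVP//B3LYP-D3(BJ)/def2-SVP, in electronic energy in the gas phase, raises the barrier, counted from the separated molecules, by 1.5 kcal/mol.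

With the shifts in hand, how high is the barrier itself at each level? At the geometry's own level the calculation finds a 14.8 kcal/mol barrier in electronic energy above the separated molecules at B3LYP-D3(BJ)/def2-SVP in the gas phase. Leaving the dispersion term out gives a 23.6 kcal/mol barrier in electronic energy above the separated molecules at B3LYP/def2-SVP//B3LYP-D3(BJ)/def2-SVP in the gas phase. The third entry is an 18.3 kcal/mol barrier in electronic energy above the separated molecules at ωB97X-D/def2-SVP//B3LYP-D3(BJ)/def2-SVP in the gas phase. Then comes a 21.2 kcal/mol barrier in electronic energy above the separated molecules at ωB97X-D/def2-TZVP//B3LYP-D3(BJ)/def2-SVP in the gas phase. After it stands a 21.0 kcal/mol barrier in electronic energy above the separated molecules at M06-2X/def2-TZVP//B3LYP-D3(BJ)/def2-SVP in the gas phase. The series closes with a 16.3 kcal/mol barrier in electronic energy above the separated molecules at PBE0-D3(BJ)/def2-TZVP//B3LYP-D3(BJ)/def2-SVP in the gas phase.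

You also need the other side of the step, the energy of the ring product against the two separate molecules. In the same order of levels, the computed values begin with a -27.3 kcal/mol reaction energy in electronic energy between the separate, relaxed molecules of the two sides at B3LYP-D3(BJ)/def2-SVP in the gas phase. Next is a -18.5 kcal/mol reaction energy in electronic energy between the separate, relaxed molecules of the two sides at B3LYP/def2-SVP//B3LYP-D3(BJ)/def2-SVP in the gas phase. The two single points that share a functional give a -34.9 kcal/mol reaction energy in electronic energy between the separate, relaxed molecules of the two sides at ωB97X-D/def2-SVP//B3LYP-D3(BJ)/def2-SVP in the gas phase and a -30.8 kcal/mol reaction energy in electronic energy between the separate, relaxed molecules of the two sides at ωB97X-D/def2-TZVP//B3LYP-D3(BJ)/def2-SVP in the gas phase. The remaining two levels give a -29.4 kcal/mol reaction energy in electronic energy between the separate, relaxed molecules of the two sides at M06-2X/def2-TZVP//B3LYP-D3(BJ)/def2-SVP in the gas phase and a -32.5 kcal/mol reaction energy in electronic energy between the separate, relaxed molecules of the two sides at PBE0-D3(BJ)/def2-TZVP//B3LYP-D3(BJ)/def2-SVP in the gas phase.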